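Question: how does `CC(C)(O)C(N)C=O` break up into `CC(C)=CN` and `O=CO`, where does the saddle point lie on the way, and in which sequence do the bonds change?

Start with the groups as drawn, using the labelled form `C[C:7](C)([OH:3])[CH:9](N)[CH:8]=O`. C7 is a carbon that bears two methyl groups and the hydroxyl oxygen O3. Its neighbour C9 carries the amino group and one hydrogen. C9 is also bonded to C8, the carbon of the aldehyde group, which has its own carbonyl oxygen and one hydrogen. O3, C7, C9 and C8 thus make a chain of four atoms, with O3 at one end and C8 at the other.

Now compare this chain with the products. In `O=[CH:8][OH:3]` the hydroxyl oxygen O3 sits on C8, so C8-O3 forms. The aldehyde carbon has left C9, so C9-C8 breaks. The hydroxyl group has left the carbon with the two methyl groups, so C7-O3 breaks. What remains is `C[C:7](C)=[CH:9]N`, in which C7-C9 rises to a double bond, with the amino group still on C9. The hydroxyl group keeps its hydrogen throughout. Closing the chain through the new bond makes the reacting atoms form a ring of four atoms at the transition state.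

Three things are open. Where on the path does the saddle point lie? Do the three bonds that form or break change at one time or in sequence? How high is the climb?

Two conventions come before the numbers. For the energies, barriers are counted from the minimum at the reactant end of the path; unless something else is named they are given in electronic energy, in the gas phase, at B3LYP-D3(BJ)/def2-SVP. For the bonds, the bond orders are of Wiberg's kind, in the IAO basis.

The walk along the path begins on the reactant side, where the thing to look at is the distance from O3 to the aldehyde carbon, set beside the two bonds that are to be given up. In the calculation, 23% into the stretch of the path in which the bonds change, the electronic energy at B3LYP-D3(BJ)/def2-SVP in the gas phase stands at 33.1 kcal/mol above the minimum at the reactant end of the path; C8-O3 is 1.85 Å long (bond order 0.30), C9-C8 is 1.57 Å long (0.89), C7-O3 is 1.72 Å long (0.74).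

The next thing to look at is the middle of the stretch, with the same three bonds and the energy. There, 50% into that stretch the energy stands at 51.4 kcal/mol; C8-O3 is 1.58 Å long (bond order 0.68), C9-C8 is 1.74 Å long (0.62), C7-O3 is 2.05 Å long (0.25).

Where is the saddle point itself? According to the computed path, the transition state lies at 47% of the stretch of the path in which the bonds change. As to its character, judged by how far the bond changes have come, the transition state is central.

Which bonds have come further at that point? On the forming side, at the transition state, C8-O3 is further along than C9-C8. On the breaking side, C7-O3 is further along than C9-C8 at the transition state.

What is the sequence over the whole path? For the new bond to oxygen, along the path C8-O3 changes before C9-C8. For the old bond to oxygen, along the path C7-O3 changes before C9-C8. As to intermediates, the path has a single stage.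

How high is the climb? The path's own top corresponds to a barrier of 51.7 kcal/mol in electronic energy above the minimum at the reactant end of the path at B3LYP-D3(BJ)/def2-SVP in the gas phase. A single-point energy on the same geometries yields a barrier of 55.6 kcal/mol in electronic energy above the minimum at the reactant end of the path at ωB97M-V/def2-TZVP//B3LYP-D3(BJ)/def2-SVP in the gas phase.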